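I look at `CN1C(C([C@H:7]([C:2]([NH:3][c:5]2ccc(C(F)(F)F)cc2)=[O:6])C1)=[O:1])=O`, compound P. I begin at the methyl group. It sits on the nitrogen of a five-membered ring. I walk around that ring: a methylene carbon, then C7, which carries a hydrogen and the side chain. The ring then closes through the ketone carbon holding O1 and a carbonyl carbon bonded to the ring nitrogen. From C7 I step out to C2, which holds O6 and N3. N3 holds H3 and C5 of a benzene ring, with a trifluoromethyl group opposite C5. C2-N3 is my axis.

Now I look at `c1(C(F)(F)F)[c:9](cccc1)[NH:12][C:10]([c:11]1sc(=O)c2c(c(OC)ccc2c1)OC)=[O:13]`, compound Q. I begin at the pair of methoxy groups, side by side on a benzene ring. A six-membered ring is fused to it. In that ring, sulfur is bonded to a carbonyl carbon and to C11. C11 holds C10, and C10 holds O13 and N12. N12 holds H12 and C9 of a benzene ring, with a trifluoromethyl group next to C9. C10-N12 is my axis here.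

Both axes join a carbonyl carbon to a nitrogen bearing a hydrogen and an aryl ring. The step, each time, is a turn about the bond from carbon to nitrogen of an N-aryl amide. The neighbours differ: C7 is a saturated ring carbon, while C11 is an unsaturated ring carbon bonded to sulfur. Both energies and geometries were obtained with OrbMol v2 (a neural network potential). I follow compound P first. The side of O6 of compound P is held by C5 at the start and by H3 at the end. C2-N3 of compound P goes from 1.36 Å at the start to 1.43 Å at the saddle point and to 1.36 Å at the end. O1 sits on the ring and H3 on N3, and I track that pair. The contact H3···O1 of compound P reads 2.9 Å at the saddle, against 2.0 Å at the start and 4.0 Å at the end. A turn about C7-C2 of compound P comes with the motion, and the group joined through N3-C5 of compound P turns as well.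

Now I follow compound Q. C9 and H12 of compound Q trade places: C9 is on the side of O13 at the start, H12 at the end. C10-N12 of compound Q moves from 1.37 Å through 1.44 Å at the saddle point to 1.37 Å. A turn about C11-C10 of compound Q comes with the motion, and the group joined through N12-C9 of compound Q turns as well.

I note where the numbers come from. OrbMol v2 aims to copy ωB97M-V in def2-TZVPD. Now I turn to the climb. Barriers count from the first minimum, as gas-phase electronic energy. I get a saddle point 19.4 kcal/mol above the start for compound P and a 13.7 kcal/mol barrier for compound Q. Each barrier comes from one starting conformer only. Counted from the start, the final form of compound P is 5.5 kcal/mol higher, and the end of compound Q lies 3.3 kcal/mol above the start. Compound Q passes over a barrier 5.7 kcal/mol lower than that of compound P. I check what I covered. Each molecule has a single located transition state here, and others may exist. I look back at the two drawings, with their separate ring systems and trifluoromethyl positions. These are different molecules, so a gap in barrier need not come from the axis alone.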